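I need four bonds in `COC[Se:4]C.Clc1ccc([C:2](=[O:5])[O:6][OH:9])cc1>>COC[Se@@:4](C)=[O:9].Clc1ccc([C:2]([OH:5])=[O:6])cc1`: Se4-O9 and H9-O5 form, O9-H9 and O9-O6 break.

The step drawn here, read from left to right, is an oxidation of a selenide to the selenoxide by a peracid.

I read the left side atom by atom. Se4 carries a methyl group and a methoxymethyl group. In the peracid, O9 is bonded to O6 and to H9, O6 is bonded to C2, and C2 carries O5 as a double bond. C2 also stands on a benzene ring with a chlorine para to it. On the right, O9 is bonded to Se4 alone, and the former H9 is bonded to O5. So O9 changes partner, from O6 to Se4. H9 changes partner too, from O9 to O5. The carbon has to reorganise as well: C2-O5 drops to a single bond, and O6-C2 rises to a double bond.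

This step has one saddle point. It and the minima on both sides were optimised at B3LYP-D3(BJ)/def2-SVP. Every other level here is a single point on those geometries.

Two questions stay open. How high is the barrier at the level of the geometry? And how far does that number differ from one level to the next?

What follows is electronic energy at B3LYP-D3(BJ)/def2-SVP in the gas phase wherever nothing else is named, with each barrier counted from the separated molecules.

I begin with the level of the geometry. The calculation finds a 2.5 kcal/mol barrier above the separated molecules, in electronic energy at B3LYP-D3(BJ)/def2-SVP in the gas phase. For the step from end to end, I have a reaction energy between the separate, relaxed molecules of the two sides, in electronic energy at B3LYP-D3(BJ)/def2-SVP in the gas phase that comes to -23.8 kcal/mol. Those two numbers are my reference.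

I keep the geometries and turn to the next level. On those geometries I get a 5.8 kcal/mol barrier above the separated molecules, in electronic energy at B3LYP/6-31G(d)//B3LYP-D3(BJ)/def2-SVP in the gas phase. The two ends of the step are separated by a reaction energy between the separate, relaxed molecules of the two sides, in electronic energy at B3LYP/6-31G(d)//B3LYP-D3(BJ)/def2-SVP in the gas phase that comes to -21.0 kcal/mol. Now the shift. Set against B3LYP-D3(BJ)/def2-SVP, B3LYP/6-31G(d)//B3LYP-D3(BJ)/def2-SVP raises the barrier, counted from the separated molecules, by 3.3 kcal/mol, both in electronic energy in the gas phase.

Next basis set, same functional as my reference. I get a 4.1 kcal/mol barrier above the separated molecules, in electronic energy at B3LYP-D3(BJ)/def2-TZVP//B3LYP-D3(BJ)/def2-SVP in the gas phase. End to end, I note a reaction energy between the separate, relaxed molecules of the two sides, in electronic energy at B3LYP-D3(BJ)/def2-TZVP//B3LYP-D3(BJ)/def2-SVP in the gas phase that comes to -30.8 kcal/mol. I line the barrier up with my reference. Set against B3LYP-D3(BJ)/def2-SVP, B3LYP-D3(BJ)/def2-TZVP//B3LYP-D3(BJ)/def2-SVP raises the barrier, counted from the separated molecules, by 1.6 kcal/mol, both in electronic energy in the gas phase.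

Now another functional, with the basis set of the geometry. On the same geometries I find a 12.3 kcal/mol barrier above the separated molecules, in electronic energy at ωB97X-D/def2-SVP//B3LYP-D3(BJ)/def2-SVP in the gas phase. For the whole step, I write down a reaction energy between the separate, relaxed molecules of the two sides, in electronic energy at ωB97X-D/def2-SVP//B3LYP-D3(BJ)/def2-SVP in the gas phase that comes to -23.5 kcal/mol. Again the shift. Set against B3LYP-D3(BJ)/def2-SVP, ωB97X-D/def2-SVP//B3LYP-D3(BJ)/def2-SVP raises the barrier, counted from the separated molecules, by 9.8 kcal/mol, both in electronic energy in the gas phase.

I keep that functional and change the basis set. Now I have a 13.8 kcal/mol barrier above the separated molecules, in electronic energy at ωB97X-D/def2-TZVP//B3LYP-D3(BJ)/def2-SVP in the gas phase. The ends of the step give a reaction energy between the separate, relaxed molecules of the two sides, in electronic energy at ωB97X-D/def2-TZVP//B3LYP-D3(BJ)/def2-SVP in the gas phase that comes to -30.8 kcal/mol. Once more I go back to my reference. Set against B3LYP-D3(BJ)/def2-SVP, ωB97X-D/def2-TZVP//B3LYP-D3(BJ)/def2-SVP raises the barrier, counted from the separated molecules, by 11.3 kcal/mol, both in electronic energy in the gas phase.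

One level remains. It gives a 16.3 kcal/mol barrier above the separated molecules, in electronic energy at M06-2X/def2-TZVP//B3LYP-D3(BJ)/def2-SVP in the gas phase. The whole step carries a reaction energy between the separate, relaxed molecules of the two sides, in electronic energy at M06-2X/def2-TZVP//B3LYP-D3(BJ)/def2-SVP in the gas phase that comes to -29.4 kcal/mol. I close with the shift for this level. Set against B3LYP-D3(BJ)/def2-SVP, M06-2X/def2-TZVP//B3LYP-D3(BJ)/def2-SVP raises the barrier, counted from the separated molecules, by 13.8 kcal/mol, both in electronic energy in the gas phase.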